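`C[C@H:2]1[CH:9]=[C:4](c2ccccc2)[CH2:8][S:1]1(=O)=O`

A methyl group sits on C2, and a phenyl group sits on C4. C2 also carries one hydrogen and is the stereogenic centre of the molecule as drawn; C9 carries one hydrogen and C8 carries two. The starting material, `C[C@H]1C=C(c2ccccc2)CS1(=O)=O`, is a five-membered ring of four carbons and one sulfur, and the sulfur bears two oxygens, each drawn with a double bond. With the labels in place it reads `C[C@H:2]1[CH:9]=[C:4](c2ccccc2)[CH2:8][S:1]1(=O)=O`. Going round the ring, S1 is bonded to C2, C2 to C9, C9 to C4, C4 to C8, and C8 back to S1. The ring's one carbon-carbon double bond lies between C9 and C4, so the phenyl group stands on a double-bond carbon, while the methyl group stands on a saturated carbon next to sulfur, on the far side of C9. C8 is the other saturated ring carbon, a methylene group between C4 and S1.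

The whole change reads `C[C@H:2]1[CH:9]=[C:4](c2ccccc2)[CH2:8][S:1]1(=O)=O>>C/[CH:2]=[CH:9]/[C:4](c1ccccc1)=[CH2:8].O=[S:1]=O`. Sulfur leaves the ring: C2-S1 breaks and C8-S1 breaks in the same step. S1 keeps its two oxygens and departs as `O=S=O`. In the four-carbon chain left behind, C2-C9 rises to a double bond, C4-C8 rises to a double bond, and C9-C4 drops to a single bond.

The product is the open-chain diene `[CH2:8]=[C:4](/[CH:9]=[CH:2]/C)c1ccccc1`. The methyl group stays on C2, which keeps its one hydrogen. The phenyl group stays on C4, an inner carbon of the diene, and C8 ends as a terminal methylene. The stereogenic centre at C2 is gone as drawn, and the methyl group and C4 stand on opposite sides of the new alkene unit.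

36 reactions that we have computed ourselves make up a card of this reaction's class: each, as drawn, a cheletropic loss of sulfur dioxide from a 3-sulfolene to a diene, each with a path that joins its two ends; all of them are computed here along the path that forms the new stereogenic double bond in the (E) form, start from a 3-sulfolene with groups at position 2 or 5 and at position 3 or 4, and vary in the group on a double-bond carbon of 3-sulfolene, with a fixed methyl group on the saturated ring carbon on the far side of the double bond. A barrier counts from the minimum at the reactant end of the path; all energies are electronic, at ωB97M-V/def2-TZVP//B3LYP-D3(BJ)/def2-SVP in the gas phase. From 31.3 kcal/mol to 33.3 kcal/mol run the middle eight tenths of the card's barriers; the median of all is 32.4 kcal/mol. With each member left out in turn, the median of the others misses its barrier by 0.7 kcal/mol on the mean and comes within two kcal/mol for 97% of them. Left out in its turn, this reaction is given 32.4 kcal/mol. Its calculated barrier is 32.5 kcal/mol. Among the card's barriers this one lies inside the span that holds eight of ten. The estimate came out 0.1 kcal/mol too low, a miss smaller than the card's mean error of 0.7 kcal/mol. At the saddle point, C2-S1 measures 2.42 Å to 2.48 Å in eight of ten of the card's reactions, 2.46 Å by the card's estimate and 2.45 Å in the calculation; C8-S1 measures 2.10 Å to 2.20 Å in eight of ten of the card's reactions, 2.14 Å by the card's estimate and 2.14 Å in the calculation. As judged by how far its bonds have changed, the saddle point is central.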